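Which bonds change in this step, and how high is its barrier? As drawn, the reactant `CC(C)[C:1]1=[C:4](Cl)[C:7](=[O:10])[C:8](=[O:5])[O:6]1` carries an isopropyl group on C1 and a chlorine atom on C4, and these two ring carbons share a double bond. Next to C4 stands C7, a ring carbon with a carbonyl oxygen, O10. Next to C7 stands C8, a ring carbon with another carbonyl oxygen, O5. The ring oxygen O6 joins C8 to C1 and closes a ring of five atoms. The whole reaction reads `CC(C)[C:1]1=[C:4](Cl)[C:7](=[O:10])[C:8](=[O:5])[O:6]1>>CC(C)[C:1]([C:4](Cl)=[C:7]=[O:10])=[O:6].[C-:8]#[O+:5]`. As drawn, from left to right, this step is a loss of carbon monoxide from a furan-2,3-dione to an alpha-oxoketene.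

The atoms C8 and O5 leave the ring as one molecule, `[C-:8]#[O+:5]`. Two bonds break for that: O6-C8, the link of C8 to the ring oxygen, and C8-C7, the link of C8 to its carbon neighbour. No bond forms between atoms that were apart in the reactant. The ring opens, and the remaining chain is `CC(C)[C:1]([C:4](Cl)=[C:7]=[O:10])=[O:6]`. O6 is now a terminal oxygen on C1: O6-C1 rises to a double bond, and C1 keeps its isopropyl group. C4-C1 drops to a single bond. C7-C4 rises to a double bond, and C4 keeps its chlorine atom. C7 now bears two double bonds, the new one to C4 and the one to O10 that it held in the reactant. C8-O5, drawn double in the ring, is drawn triple in the small product, with a formal negative charge on C8 and a formal positive charge on O5.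

Electronic energies in the gas phase, barriers from the reactant at its lowest located minimum; both levels on geometries from B3LYP-D3(BJ)/def2-SVP. The barrier of this step: 31.6 kcal/mol at B3LYP/def2-SVP; 30.7 kcal/mol at B3LYP-D3(BJ)/def2-SVP; the move, -0.9 kcal/mol. The 219 steps of its class computed alike show -0.5 kcal/mol in the median for that change, eight of ten between -1.0 kcal/mol and -0.2 kcal/mol: this step lies inside that span. A small median move, -0.5 kcal/mol: on a next step of this class computed alike allow for 0.5 kcal/mol around the barrier at B3LYP/def2-SVP with the median added: so near the sum came to the barrier at B3LYP-D3(BJ)/def2-SVP in eight of ten or more of these steps. On this step itself 31.6 kcal/mol with the median added gives 31.1 kcal/mol, 0.4 kcal/mol from the 30.7 kcal/mol at B3LYP-D3(BJ)/def2-SVP: within that allowance.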